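The case to consider is `CC(=O)O[c:5]1nc[cH:1][n:6][n:2]1.COC(=O)C[C:8]#[CH:3]>>COC(=O)C[c:8]1[c:5](OC(C)=O)nc[cH:1][cH:3]1.[N:6]#[N:2]`. Here partner A is `CC(=O)O[c:5]1nc[cH:1][n:6][n:2]1`, which bears C1, N2, C5 and N6, and partner B is `[CH:3]#[C:8]CC(=O)OC`, which bears C3 and C8. The ring of partner A is six-membered and holds three nitrogen atoms. The acetoxy group sits on C5, which is bonded to N2 and to another ring nitrogen, while C1 carries a hydrogen and is bonded to N6. In partner B, C3 is the alkyne carbon that carries a hydrogen, and C8 carries the methylene group that leads to the methyl ester. The step drawn here, read from left to right, is a Diels-Alder reaction of a triazine or pyridazine with an alkyne in which dinitrogen leaves in the same kinetic step. From the saddle point the path followed at this level leads down to the aromatic ring and dinitrogen and passes the bicyclic adduct's geometry without stopping at a minimum.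

The drawn structures fix the bookkeeping. Two bonds form, C5-C8 and C1-C3, and two break, C5-N2 and N6-C1. N2 and N6 leave as dinitrogen, and the new six-membered ring holds one nitrogen, with the acetoxy group and the methylene group on neighbouring ring carbons. For what follows, the bond orders are of Wiberg's kind, in the IAO basis and the charges are IAO charges, at B3LYP-D3(BJ)/def2-SVP. What remains open cannot be read from the drawing. How long are the four bonds at the saddle point? Do the two new bonds grow in step with each other? Does the ring start to open while the new bonds are still long, or only after they have formed?

The optimised saddle point has 2.32 Å for C5-C8 and 2.04 Å for C1-C3 and 1.38 Å for C5-N2 and 1.39 Å for N6-C1 at the transition state. The path opens with C5-N2 at 1.33 Å at the reactant end of the path and N6-C1 at 1.33 Å. In terms of bond order, the bond order of C1-C3 at the transition state, 0.42, is larger than that of C5-C8, 0.27, and the bond order of C5-N2 at the transition state, 1.22, and that of N6-C1, 1.23, are about the same. How far has each bond travelled? C5-C8 has covered 20% of the way to its product bond order at the transition state, and C1-C3 has covered 29% of the way to its product bond order. Of the two ring bonds that break, C5-N2 has covered 14% of the way to its product bond order, and N6-C1 has covered 18% of the way to its product bond order. The four forming and breaking bonds have made 20% of their change in bond order on average, and this is an early transition state.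

As for the sequence, along the path C5-N2 lags behind C5-C8, and along the path C1-C3 changes before N6-C1. Along the path N6-C1 and C5-N2 change together. The path runs in two stages through a single transition state, with no minimum between them.

Which partner gives electrons? Partner B has given up 0.06 e of charge at the transition state, and partner A has taken up 0.06 e of charge at the transition state.

How high is the climb to this saddle point? The level is ωB97M-V/def2-TZVP//B3LYP-D3(BJ)/def2-SVP in the gas phase, the energies are given in electronic energy and a barrier is counted from the complex of the two partners, unless something else is named. The calculation gives a 31.2 kcal/mol barrier at ωB97M-V/def2-TZVP//B3LYP-D3(BJ)/def2-SVP in the gas phase, in electronic energy, above the complex of the two partners. What does it cost to bend each partner into its saddle-point shape? The electronic distortion energy of partner B at B3LYP-D3(BJ)/def2-SVP in the gas phase, 14.9 kcal/mol, is smaller than that of partner A, 24.4 kcal/mol. And where does the step end? Its close comes with a -100.4 kcal/mol reaction energy at ωB97M-V/def2-TZVP//B3LYP-D3(BJ)/def2-SVP in the gas phase, in electronic energy, between the minima at the two ends of the path.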